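The bonds to be made and broken in `[CH2:1]=[N+:5]=[N-:4].C/[N:8]=[CH:9]/CC(F)(F)F>>C[N:8]1[N:4]=[N:5][CH2:1][C@@H:9]1CC(F)(F)F` carry these labels: C1-C9 and N4-N8 form, no bond breaks outright, and C1-N5 and C9-N8 each drop to a single bond.

As drawn, from left to right, this step is a 1,3-dipolar cycloaddition of a diazo compound to an imine.

What are the two molecules? One is diazomethane: C1 is a methylene end, double-bonded to N5, which bears a formal positive charge, and N5 is double-bonded to the terminal nitrogen N4, which bears a formal negative charge. The other is an imine: N8 carries a methyl group and is double-bonded to C9, and C9 carries one hydrogen and a methylene group that bears the trifluoromethyl group.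

What does the product look like? It is a neutral five-membered ring whose atoms run N8, N4, N5, C1, C9, and the formal charges of the diazo group are gone. C9 is now a stereocentre, drawn with one defined configuration. Its four substituents are N8, C1, a hydrogen and the side chain with the trifluoromethyl group.

Each barrier stands above the separated molecules; no structure was relaxed in a solvent model: each such model acts on the gas-phase geometries as they are; every barrier here is an electronic energy at B3LYP-D3(BJ)/def2-SVP.

This step's barrier is 15.2 kcal/mol in a conductor-like polarizable continuum model of acetonitrile and 14.1 kcal/mol in the SMD (solvation model based on density) continuum model of acetonitrile: the change of model shifts the barrier by -1.1 kcal/mol.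

In the class as counted, 65 steps, the barrier shifts by a median of -0.9 kcal/mol, in eight of ten steps by -1.5 kcal/mol to -0.4 kcal/mol; this step is one of the counted; it lies within that span.

As for a further step of this class, the barrier in the SMD model of acetonitrile is estimated as the one in the conductor-like model of acetonitrile less 0.9 kcal/mol; that estimate has a margin of 0.6 kcal/mol, the span's greatest distance from the median; what the margin covers is the shift's spread among the counted steps, not a model's error; the margin of this class is larger than half of its median shift (0.6 kcal/mol against 0.9 kcal/mol): in eight of ten counted steps the barrier shifts the same way, by -1.5 kcal/mol at one end and -0.4 kcal/mol at the other.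

For the step at hand, 15.2 kcal/mol less 0.9 kcal/mol gives 14.3 kcal/mol, and the calculation in the SMD model of acetonitrile has 14.1 kcal/mol; the two lie 0.2 kcal/mol apart, inside the margin; with nothing taken off the gap would be 1.1 kcal/mol.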